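What happens to the bonds in `C[N:5](C)[CH3:6].N=[C:9]=[C:2]=N>>[H]/N=[C:9](/[C:2](=N\[H])[CH3:6])[N:5](C)C`, and how far does the barrier of this step depend on the kind of calculation?

Two bonds have to be made, C6-C2 and N5-C9, and one has to be broken, C6-N5. In this step, as in every member of its class, a carbon-carbon bond forms, a carbon-nitrogen bond forms, a carbon-nitrogen bond breaks and a carbon-carbon double bond becomes a single bond; the members are steps that start from two molecules, all from a public data set and recomputed here. In the steps of one class the same bonds change and the same ones share an atom; the members have at most 10 non-hydrogen atoms.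

One molecule is trimethylamine, `C[N:5](C)[CH3:6]`: N5 is a neutral amine nitrogen carrying three methyl groups, and C6 is one of these. The other molecule, `N=[C:9]=[C:2]=N`, is an unbranched chain of four heavy atoms: an imine nitrogen with one hydrogen, then C9, then C2, then another imine nitrogen with one hydrogen, every link drawn as a double bond. C9 and C2 carry no hydrogen and no substituent. At the saddle point the reacting atoms C6, N5, C9 and C2 form a ring of four atoms. C2-C9 drops to a single bond. The product is a diimine with a substituent on each of its two inner carbons: C2 now bears a methyl group, and C9 bears a dimethylamino group.

Geometries from B3LYP-D3(BJ)/def2-SVP; on them electronic energies in the gas phase, barriers from the separated molecules. At B3LYP/def2-SVP this step's barrier is 54.8 kcal/mol, at B3LYP-D3(BJ)/def2-SVP 47.1 kcal/mol: a move by -7.7 kcal/mol. For that change the class's median is -7.1 kcal/mol over 217 steps computed alike; eight of ten lie between -9.3 kcal/mol and -5.9 kcal/mol; this step lies inside that span. Add the class's median to a barrier at B3LYP/def2-SVP: in eight of ten or more of these steps the sum lay within 2.2 kcal/mol of the barrier at B3LYP-D3(BJ)/def2-SVP; on a next step of the class allow for as much. This step itself: 54.8 kcal/mol at B3LYP/def2-SVP against 47.1 kcal/mol at B3LYP-D3(BJ)/def2-SVP, 7.7 kcal/mol apart; with the median added 47.7 kcal/mol, 0.6 kcal/mol apart: within the allowance. This step is one of the 217 steps counted.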